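Two five-membered rings stand side by side: `CC(=O)O[C:6]1=[CH:8][CH2:9]N(C)[CH2:7]1`, the acetoxy member, and `CN1[CH2:9][CH:8]=[CH:6][CH2:7]1`, the hydrogen member. In each ring, C9 and C7 flank the nitrogen, and each of these two carbons carries a hydrogen that must leave: H9 on C9, H7 on C7. The bond H9-H7 forms while H9-C9 and C7-H7 break, all in the same step, as the labelled reaction of the acetoxy member has it: `CC(=O)O[C:6]1=[CH:8][CH2:9]N(C)[CH2:7]1>>CC(=O)O[c:6]1[cH:8][cH:9]n(C)[cH:7]1.[H][H]`. What differs sits on C6, which carries a hydrogen in one member and the acetoxy group in the other. C6 has no bond that forms or breaks, yet it is bonded to C7, the carbon that loses H7.

What has to be known first is what a group at that position does to the barrier. What could the structures alone suggest? The forecaster reasoned that the ester carbonyl would pull on the oxygen at C6 and leave the group mildly withdrawing. It reasoned that the ring would gather density from the nitrogen at the transition state, and that such a group should drain some of it. The forecaster argued that a group remote from the bond changes should have only a slight effect, but was mistaken to count the acetoxy group as remote: it sits on C6, whose bonds to C7 and C8 both change order. The forecaster concluded that the acetoxy member would have the lower barrier, and it guessed a figure for the gap.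

Barriers are counted from the reactant at its lowest located minimum; unless something else is named they are given in electronic energy, in the gas phase, at ωB97M-V/def2-TZVP//B3LYP-D3(BJ)/def2-SVP. Concerning the order of the two members, the blind forecast that the acetoxy member would have the lower barrier does not hold: the barrier in electronic energy above the reactant at its lowest located minimum at ωB97M-V/def2-TZVP//B3LYP-D3(BJ)/def2-SVP in the gas phase for the hydrogen member, 47.4 kcal/mol, is lower than that for the acetoxy member, 50.0 kcal/mol. The blind forecast of 1.5 kcal/mol for the gap by which the acetoxy member would lie below the other, both barriers taken in electronic energy above the reactant at its lowest located minimum at ωB97M-V/def2-TZVP//B3LYP-D3(BJ)/def2-SVP in the gas phase, came out 4.1 kcal/mol too large. How far apart do the two members stand, then? The barrier in electronic energy above the reactant at its lowest located minimum at ωB97M-V/def2-TZVP//B3LYP-D3(BJ)/def2-SVP in the gas phase of the acetoxy member lies 2.6 kcal/mol above that of the hydrogen member.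

The next thing to check is the transition state itself. The acetoxy group stands on C6, beside C7. What happens at C7-H7, and at H9-C9 across the nitrogen? H9-C9 at the transition state of the acetoxy member, 1.50 Å, and C7-H7, 1.50 Å, are about the same, and H9-C9 at the transition state of the hydrogen member, 1.50 Å, and C7-H7, 1.50 Å, are about the same.

Is a length enough for a sceptic? How far each bond has come is a separate question, and it needs its own measure. Bond orders are Wiberg bond orders in the IAO basis, at B3LYP-D3(BJ)/def2-SVP. C7-H7 and H9-C9 are about equally far along at the transition state of the acetoxy member, and at the transition state of the hydrogen member, C7-H7 and H9-C9 are about equally far along. Setting the two members against each other, the two members are about the same in the H9-H7 distance, the H9-C9 distance, the C7-H7 distance, the mean share of their change in bond order that the three forming and breaking bonds have made and the synchronicity, all at the transition state. Along the path, the transition state is central in both members.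

Where does each step end? The reaction energy in electronic energy between the separate, relaxed molecules of the two sides at ωB97M-V/def2-TZVP//B3LYP-D3(BJ)/def2-SVP in the gas phase for the hydrogen member, 5.3 kcal/mol, is lower than that for the acetoxy member, 8.0 kcal/mol. One question remains: how much of the difference between the barriers hangs on the level used? At the level of the geometries, the barrier in electronic energy above the reactant at its lowest located minimum at B3LYP-D3(BJ)/def2-SVP in the gas phase for the hydrogen member, 45.2 kcal/mol, is lower than that for the acetoxy member, 47.4 kcal/mol.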